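What barrier, what lengths for the two breaking bonds and what kind of transition state belong to the step `Fc1cccc([C@:2]23O[C@H:1]([CH:3]=[CH:8]2)[C:4](C(F)(F)F)=[C:9]3C(F)(F)F)c1>>Fc1cccc(-[c:2]2o[cH:1][c:4](C(F)(F)F)[c:9]2C(F)(F)F)c1.[CH:8]#[CH:3]`?

The forecaster pictured one transition state in which C1-C3 and C2-C8 would stretch together while the bicycle would shed its two-carbon bridge.

As drawn, from left to right, this step is a retro-Diels-Alder loss of an alkyne from a 7-oxanorbornadiene to a furan.

Read the drawing atom by atom. The oxygen links the two bridgeheads, C1 and C2. C1 carries a hydrogen and is bonded to C3 and C4. C2 carries the fluorophenyl group and is bonded to C8 and C9. C3 and C8 make up the two-carbon bridge and are joined by a double bond. C4 and C9 are joined by a second double bond, and each of them carries a trifluoromethyl group. The oxygen, C1, C4, C9 and C2 make up a five-membered ring, and this ring is the furan of the product. The bonds that break are C2-C8 and C1-C3, so C3 and C8 leave as acetylene, with a triple bond between them.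

The forecaster reasoned that the aryl group on C2 could delocalize the partial radical or cationic character building at that carbon as its bond loosened. It expected C1 to have no such help, so C2-C8 should be the longer of the two breaking bonds. The forecaster argued that the two trifluoromethyl groups would withdraw electron density from the reacting pi system and would make the emerging furan electron-poor. It concluded that they should raise the barrier a little. The forecaster judged that forming the furan ring would be the main driving force and that acetylene would be a poor, high-energy partner. It inferred that the transition state should be central, neither very early nor very late. It reasoned that these effects should fix the height of the barrier for the thermal loss of the bridge.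

Now to the calculated structures, starting at the bond on the aryl-bearing bridgehead. Along this bond the calculation has C2-C8 at 1.56 Å at the reactant end of the path and C2-C8 at 2.19 Å at the transition state. The forecast of 2.35 Å for C2-C8 is 0.16 Å longer than the calculated value.

The bond on the hydrogen-bearing bridgehead comes next, and the optimised structures have C1-C3 at 1.55 Å at the reactant end of the path and C1-C3 at 2.06 Å at the transition state. The forecast of 2.15 Å for C1-C3 is 0.09 Å longer than the calculated value and counts as a hit. Side by side, C1-C3 at the transition state, 2.06 Å, is shorter than C2-C8, 2.19 Å.

Charges are IAO charges and bond orders are Wiberg bond orders in the IAO basis, at B3LYP-D3(BJ)/def2-SVP. The two breaking bonds appear at the transition state as C2-C8 with a bond order of 0.36 at the transition state and C1-C3 with a bond order of 0.43. The ring that becomes the furan has C2-C9 with a bond order of 1.24, C4-C1 with a bond order of 1.25 and C9-C4 with a bond order of 1.49. The leaving pair of carbons shows C3-C8 with a bond order of 2.47. These two carbons start as C3 with a charge of -0.15 e at the reactant end of the path and C8 with a charge of -0.15 e, and the transition state has C3 with a charge of -0.20 e at the transition state and C8 with a charge of -0.20 e.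

How far has the step come at its saddle point? C2-C8 has covered 62% of the way to its product bond order, and C1-C3 has covered 55% of the way to its product bond order. On average the two breaking bonds stand at 59% of their change in bond order, with a synchronicity of 0.94 at the transition state. Along the path the bonds change in one stage. The blind forecast that the transition state would be central holds: this is a central transition state.

There remains the energy. The level is ωB97M-V/def2-TZVP//B3LYP-D3(BJ)/def2-SVP in the gas phase and the energies are given in electronic energy with zero-point energy, unless something else is named; a barrier is counted from the minimum at the reactant end of the path. For the two ends of the path, the calculation gives a 7.0 kcal/mol reaction energy in electronic energy with zero-point energy between the minima at the two ends of the path at ωB97M-V/def2-TZVP//B3LYP-D3(BJ)/def2-SVP in the gas phase. The climb itself is a barrier in electronic energy with zero-point energy above the minimum at the reactant end of the path at ωB97M-V/def2-TZVP//B3LYP-D3(BJ)/def2-SVP in the gas phase that comes to 36.8 kcal/mol. The blind forecast of 36.0 kcal/mol for the barrier in electronic energy with zero-point energy above the minimum at the reactant end of the path at ωB97M-V/def2-TZVP//B3LYP-D3(BJ)/def2-SVP in the gas phase lies 0.8 kcal/mol under the calculated value and counts as a hit.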